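`[N-:9]=[N+:8]=[O:2].CCC/[CH:4]=[CH:5]\C`

Begin with the ring of five atoms in which the bonds change. Three of them, O2, N8 and N9, come from `[N-:9]=[N+:8]=[O:2]`, and the other two, C4 and C5, come from the double bond of `CCC/[CH:4]=[CH:5]\C`. You can read the rest off the drawing. C4 carries the propyl group, C5 carries the methyl group, and the small molecule offers two ends, O2 and N9. What does the ring need in order to close? One end has to bond to C4 and the other end to C5. That leaves you two pairings, and these are the two paths.

Path 1 is drawn as `[N-:9]=[N+:8]=[O:2].CCC/[CH:4]=[CH:5]\C>>CCC[C@H:4]1[N:9]=[N:8][O:2][C@H:5]1C`. Here O2-C5 forms and N9-C4 forms. The oxygen ends up on the carbon with the methyl group, and N9 on the carbon with the propyl group. Path 2 is drawn as `[N-:9]=[N+:8]=[O:2].CCC/[CH:4]=[CH:5]\C>>CCC[C@@H:4]1[O:2][N:8]=[N:9][C@@H:5]1C`. Here O2-C4 forms and N9-C5 forms. Now the oxygen ends up on the carbon with the propyl group, and N9 on the carbon with the methyl group. Compare the two products, `CCC[C@H:4]1[N:9]=[N:8][O:2][C@H:5]1C` and `CCC[C@@H:4]1[O:2][N:8]=[N:9][C@@H:5]1C`. In each, C4 and C5 are joined by a single bond, O2-N8 has dropped to a single bond, and N8 and N9 are joined by a double bond.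

You now have three things to ask. How far have the new bonds come at each transition state? How high is each barrier? And does the calculation separate the two pairings at all?

To follow the bonds you need a measure: bond orders are Wiberg bond orders in the IAO basis, at B3LYP-D3(BJ)/def2-SVP. Take path 1 and look at its two new bonds at the saddle point. In the calculation, O2-C5 has covered 34% of the way to its product bond order at the transition state of path 1, and N9-C4 has covered 45% of the way to its product bond order. What about the other pairing? Here the optimised structure gives this: O2-C4 has covered 33% of the way to its product bond order at the transition state of path 2, and N9-C5 has covered 44% of the way to its product bond order.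

Now for the heights, and you need to know how they are counted: unless something else is named, barriers are counted from the separated molecules and given in electronic energy, in the gas phase, at ωB97M-V/def2-TZVP//B3LYP-D3(BJ)/def2-SVP. How high are the two saddle points? On the computed surface, the barrier in electronic energy above the separated molecules at ωB97M-V/def2-TZVP//B3LYP-D3(BJ)/def2-SVP in the gas phase on path 2, 27.7 kcal/mol, and that on path 1, 27.9 kcal/mol, are about the same. Put the two barriers next to each other and ask for the gap: the barrier in electronic energy above the separated molecules at ωB97M-V/def2-TZVP//B3LYP-D3(BJ)/def2-SVP in the gas phase of path 1 and that of path 2 lie 0.2 kcal/mol apart, which counts as about the same. What is the verdict? Path 2 and path 1 lie too close to name a winner.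

Do the two transition states differ in shape along the path, then? Take the position of each saddle point: the transition state is early in both paths. And the two new bonds, seen as a pair? Here, the two paths are about the same in the mean share of their change in bond order that the two forming bonds have made and the synchronicity, all at the transition state.

What about the two products, measured against the starting molecules? The reaction energy in electronic energy between the separate, relaxed molecules of the two sides at ωB97M-V/def2-TZVP//B3LYP-D3(BJ)/def2-SVP in the gas phase on path 2, -14.4 kcal/mol, and that on path 1, -14.3 kcal/mol, are about the same. One further pair of barriers remains for you to look at: the barrier in electronic energy above the separated molecules at B3LYP-D3(BJ)/def2-SVP in the gas phase on path 2, 22.3 kcal/mol, and that on path 1, 22.7 kcal/mol, are about the same.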